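Start with what you can read off the drawing: `Fc1cccc([N:4]=[N+:1]=[N-:5])c1.O=C1OC(=O)[CH:8]=[CH:3]1>>O=C1OC(=O)[C@@H:8]2[N:5]=[N:1][N:4](c3cccc(F)c3)[C@H:3]12`. What sits on the reacting atoms? N4 carries the aryl ring, which has a fluorine meta to the azide; N1 is the middle of the azide chain, and N5 is its free end. C3 and C8 are the two alkene carbons of a five-membered ring, and each is bonded to a carbonyl carbon of the anhydride. Which bonds must change? N4-C3 and N5-C8 form, C3-C8 and N1-N4 drop to single bonds, and a new five-membered ring closes onto the old one.

The step drawn here, read from left to right, is a 1,3-dipolar cycloaddition of an azide to an alkene.

What would you expect from these structures? The forecaster reasoned that the two carbonyl groups would make the double bond a good partner for the azide. It expected the meta fluorine to change the azide's reactivity only slightly. The forecaster judged that a ring-locked alkene would need little distortion beyond the bending of the azide. For the overall energy, the forecaster reasoned that two new carbon-nitrogen sigma bonds would be a favorable trade for one carbon-carbon pi bond and one nitrogen-nitrogen pi bond. It expected the lost delocalization of the azide and the new fused ring system to take back part of that gain. The forecaster guessed a figure for each of the two energies.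

How high is the climb? Unless something else is named, barriers are counted from the separated molecules and given in electronic energy, in the gas phase, at ωB97M-V/def2-TZVP//B3LYP-D3(BJ)/def2-SVP. The calculation arrives at a barrier that comes to 16.8 kcal/mol above the separated molecules, in electronic energy at ωB97M-V/def2-TZVP//B3LYP-D3(BJ)/def2-SVP in the gas phase. As to the height of that climb, the blind forecast of 17.0 kcal/mol for the barrier in electronic energy above the separated molecules at ωB97M-V/def2-TZVP//B3LYP-D3(BJ)/def2-SVP in the gas phase was 0.2 kcal/mol too high, which counts as a hit.

Now walk through the kinds of energy, one at a time. You begin with a barrier that comes to 17.5 kcal/mol above the separated molecules, in electronic energy with zero-point energy at ωB97M-V/def2-TZVP//B3LYP-D3(BJ)/def2-SVP in the gas phase. Next comes a barrier that comes to 17.1 kcal/mol above the separated molecules, in enthalpy at ωB97M-V/def2-TZVP//B3LYP-D3(BJ)/def2-SVP in the gas phase. What does the free energy look like? The answer is a barrier that comes to 29.8 kcal/mol above the separated molecules, in free energy (harmonic, 1 atm) at ωB97M-V/def2-TZVP//B3LYP-D3(BJ)/def2-SVP in the gas phase.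

The treatment of low modes after Grimme gives each vibration an entropy between that of a harmonic oscillator and that of a free rotor, the closer to the rotor the softer the vibration, while zero-point energy and enthalpy stay harmonic. That treatment gives a barrier that comes to 31.0 kcal/mol above the separated molecules, in free energy (low modes after Grimme, 1 atm) at ωB97M-V/def2-TZVP//B3LYP-D3(BJ)/def2-SVP in the gas phase. Change the standard state and you find a barrier that comes to 29.1 kcal/mol above the separated molecules, in free energy (low modes after Grimme, 1 M) at ωB97M-V/def2-TZVP//B3LYP-D3(BJ)/def2-SVP in the gas phase. The harmonic counterpart is a barrier that comes to 27.9 kcal/mol above the separated molecules, in free energy (harmonic, 1 M) at ωB97M-V/def2-TZVP//B3LYP-D3(BJ)/def2-SVP in the gas phase.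

So far every number starts from the separated molecules. What about the other starting point? The complex of the two partners is a zero of its own. From there you find a barrier that comes to 21.7 kcal/mol above the complex of the two partners, in electronic energy at ωB97M-V/def2-TZVP//B3LYP-D3(BJ)/def2-SVP in the gas phase. The low-mode treatment gives a barrier that comes to 23.9 kcal/mol above the complex of the two partners, in free energy (low modes after Grimme, 1 atm) at ωB97M-V/def2-TZVP//B3LYP-D3(BJ)/def2-SVP in the gas phase. And how far apart do the two zeros lie? Counted from the complex of the two partners the barrier in electronic energy at B3LYP-D3(BJ)/def2-SVP in the gas phase is 6.9 kcal/mol higher than counted from the separated molecules. The depth of the complex is no sharp number here: in a double-zeta basis close partners borrow each other's basis functions, and that lowers both the complex and the transition state by a few kcal/mol against the separated molecules.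

Where does the step lead? The path ends with a reaction energy of -19.3 kcal/mol between the minima at the two ends of the path, in electronic energy at ωB97M-V/def2-TZVP//B3LYP-D3(BJ)/def2-SVP in the gas phase. The calculation also offers a reaction energy of -15.3 kcal/mol between the minima at the two ends of the path, in electronic energy at B3LYP-D3(BJ)/def2-SVP in the gas phase. The two sides show a reaction energy of -24.2 kcal/mol between the separate, relaxed molecules of the two sides, in electronic energy at ωB97M-V/def2-TZVP//B3LYP-D3(BJ)/def2-SVP in the gas phase. The blind forecast of -28.0 kcal/mol for the reaction energy in electronic energy between the separate, relaxed molecules of the two sides at ωB97M-V/def2-TZVP//B3LYP-D3(BJ)/def2-SVP in the gas phase was 3.8 kcal/mol too low.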